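`N[C@H:1]([OH:3])/[CH:4]=[N:6]\O`

Reading the drawing: C1 carries an amino group, a hydrogen and the hydroxyl group with O3, and its neighbour C4 carries a hydrogen and is double-bonded to N6, which bears a hydroxyl group of its own: `N[C@H:1]([OH:3])/[CH:4]=[N:6]\O>>N[C@H:1]1[N:6](O)[C@@H:4]1[OH:3]`. This step is classed by the bonds that change in it: a carbon-nitrogen bond forms, a carbon-oxygen bond forms, a carbon-oxygen bond breaks and a carbon-nitrogen double bond becomes a single bond; the other members are steps that start from one molecule, taken from a public data set and computed anew, that share this pattern. Of a structure only the changing bonds, and which of them have an atom in common, decide on membership; 9 non-hydrogen atoms is the largest member's size. The reactant is an open-chain oxime: C4 is the oxime carbon and C1 the stereocentre next to it. Reactant and product are isomers: no atom enters or leaves, and neither drawing carries a formal charge. At C1, C1-O3 breaks and C1-N6 forms. At C4, C4-O3 forms and C4-N6 drops to a single bond. At the saddle point the reacting atoms C1, O3, C4 and N6 form a ring of four atoms. The product is an aziridine: a new three-membered ring of C1, C4 and N6, with the amino group on C1, the hydroxyl group of O3 on C4 and the other hydroxyl group on N6. C4 is a stereocentre as drawn there, which it is not in the reactant. The two barriers told here count from the minimum at the reactant end of the path; in this class one molecule passes through the saddle point; all at B3LYP-D3(BJ)/def2-SVP in the gas phase, the geometries and harmonic frequencies too. At absolute zero the vibrations still hold energy, the zero-point energy; its change up to the saddle point corrects the electronic barrier. -2.6 kcal/mol: that is the correction of this step, whose barrier is 61.0 kcal/mol in electronic energy and 58.4 kcal/mol with zero-point energy. In the 64 steps counted for this class the median correction is -2.2 kcal/mol, four in five from -3.2 kcal/mol to -1.3 kcal/mol; this step's correction lies inside that range. With 2.2 kcal/mol taken off, the electronic barrier met the barrier with zero-point energy within 1.0 kcal/mol in at least four of five counted steps; the same serves for a further step of the class. Here: 61.0 kcal/mol less 2.2 kcal/mol leaves 58.8 kcal/mol, against 58.4 kcal/mol computed: 0.4 kcal/mol apart, inside the margin.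

How often such an estimate holds was counted on some computed cases of the class; for further cases it may hold less often.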